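`[CH:6]#[N+:8][O-:9].COC[C:1](C(=O)OC)=[CH2:5]`

What changes in this ring-forming step when the hydrogen on C6 of `[CH:6]#[N+:8][O-:9]` gives way to bromine, as in `[O-][N+]#CBr`?

One group differs between the two reactions: the group on C6, hydrogen in one member and bromine in the other. The partner, `[CH2:5]=[C:1](COC)C(=O)OC`, is the same in both. Start by reading the structures. C6 is the carbon of the C6-N8 triple bond, and N8 carries O9. The partner has the double bond C5-C1, and C1 bears the ester group and the methoxymethyl group. Two bonds form, C6-C5 and O9-C1, and they close a five-membered ring of C1, O9, N8, C6 and C5. C6-N8 becomes a double bond and C5-C1 drops to a single bond. The changed group sits directly on C6, an atom that gains a bond. Both side groups stay on C1, and C6 keeps its hydrogen or bromine in the product.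

That leaves several things open. How high is the barrier in each member? What happens to C6-C5, the new bond at the changed carbon? Does O9-C1, the other new bond, respond at all? And where does each step end?

What follows is electronic energy at ωB97M-V/def2-TZVP on geometries from B3LYP-D3(BJ)/def2-SVP in the gas phase wherever nothing else is named, with each barrier counted from the separated molecules. For the barrier itself, going from the hydrogen member to the bromo member lowers the barrier in electronic energy above the separated molecules at ωB97M-V/def2-TZVP//B3LYP-D3(BJ)/def2-SVP in the gas phase by 3.8 kcal/mol, from 12.1 kcal/mol to 8.3 kcal/mol.

Now to the transition states. Bond orders are Wiberg bond orders in the IAO basis and charges are IAO charges, at B3LYP-D3(BJ)/def2-SVP. Where on the path do they stand? The transition state is early in both members.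

Take C6-C5, the new bond on the carbon that carries the changed group: C6-C5 at the transition state of the bromo member, 2.25 Å, is longer than that bond at the transition state of the hydrogen member, 2.17 Å. Next comes O9-C1, the other new bond. The hydrogen member has 2.17 Å for C6-C5 and 2.47 Å for O9-C1 at the transition state of the hydrogen member, and the bromo member has 2.25 Å for C6-C5 and 2.48 Å for O9-C1 at the transition state of the bromo member. Adding the charges on the four atoms of the two new bonds, the two members are about the same in the O9-C1 distance, the charge on C6, the charge on O9, the charge on C5 and the charge on C1, all at the transition state.

At the end of the step stands the finished ring, and the reaction energy in electronic energy between the separate, relaxed molecules of the two sides at ωB97M-V/def2-TZVP//B3LYP-D3(BJ)/def2-SVP in the gas phase for the hydrogen member, -48.6 kcal/mol, is higher than that for the bromo member, -57.3 kcal/mol. The barriers can be read a second way: the barrier in electronic energy above the separated molecules at B3LYP-D3(BJ)/def2-SVP in the gas phase for the hydrogen member, 7.3 kcal/mol, is higher than that for the bromo member, 3.4 kcal/mol.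

And the C6-C5 distance at the transition state: does it go along with the barrier here?

In this pair the lower barrier in electronic energy above the separated molecules at ωB97M-V/def2-TZVP//B3LYP-D3(BJ)/def2-SVP in the gas phase goes with the longer C6-C5 distance at the transition state.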